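Let us start with what is drawn on the board. The reactant is `C=C(C(=O)O)C(O)O`, or with labels on the reacting atoms `C=[C:5]([C:6](O)=[O:7])[CH:9](O)O`. C5 is an alkene carbon carrying a terminal methylene group. On one side it holds C6, the carbon of a carboxylic acid group, whose carbonyl oxygen is O7. On the other side it holds C9, a saturated carbon with one hydrogen and two hydroxyl groups. The product is `C=[C:5]=[C:6](O)[O:7][CH:9](O)O`. Reading one drawing against the other, C9 leaves C5 and ends up on O7. So C9-C5 breaks and C9-O7 forms. Alongside that, C6-C5 rises to a double bond and C6-O7 drops to a single bond, which leaves C5 as the middle carbon of an allene. The reacting atoms C5, C6, O7 and C9 make a ring of four atoms at the transition state.

What would one say from the drawings alone? The forecaster reasoned that a saturated carbon could not keep good overlap with both ends of the three-atom unit inside so small a ring. It reasoned that the two hydroxyl groups on C9 should steady a positive charge there, while the acid fragment should spread out a negative one. The forecaster concluded that C9-C5 would stretch first and that C9 would swing over to O7 only afterwards. It pictured a plateau of ion-pair character between these two events, which it thought would amount to two stages through one saddle. The forecaster judged that the allene product would be much less stable than the reactant, so it expected a late saddle point. It expected the barrier to be costly for three reasons: a shift without an easy path, charge separation with no medium around it, and a product of high energy.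

Now we walk the path, and we need our conventions. For the energies, the level is B3LYP-D3(BJ)/def2-SVP in the gas phase and the energies are given in electronic energy, unless something else is named; a barrier is counted from the minimum at the reactant end of the path. For the bonding, bond orders are Wiberg bond orders in the IAO basis and charges are IAO charges.

We begin at the reactant end and look at where C9 stands relative to its old partner and its new one: 1% into the stretch of the path in which the bonds change, the electronic energy at B3LYP-D3(BJ)/def2-SVP in the gas phase stands at 21.4 kcal/mol above the minimum at the reactant end of the path; C9-O7 is 2.77 Å long (bond order 0.01), C9-C5 is 1.75 Å long (0.86).

How high is the top? The path crests with a barrier of 73.5 kcal/mol in electronic energy above the minimum at the reactant end of the path at B3LYP-D3(BJ)/def2-SVP in the gas phase. A single-point refinement on the same geometry yields a barrier of 76.1 kcal/mol in electronic energy above the minimum at the reactant end of the path at ωB97M-V/def2-TZVP//B3LYP-D3(BJ)/def2-SVP in the gas phase. On the height, then, the blind forecast of 58.0 kcal/mol for the barrier in electronic energy above the minimum at the reactant end of the path at B3LYP-D3(BJ)/def2-SVP in the gas phase was 15.5 kcal/mol too low.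

Where does that crest lie among the bond changes? The blind forecast that the transition state would be late does not hold: judged by how far the bond changes have come, the transition state is central.

Past the crest, the thing to watch is the distance from C9 to the oxygen, with an eye kept on what remains toward C5: 75% into the stretch of the path in which the bonds change, the electronic energy at B3LYP-D3(BJ)/def2-SVP in the gas phase stands at 64.7 kcal/mol above the minimum at the reactant end of the path; C9-O7 is 2.13 Å long (bond order 0.27), C9-C5 is 2.77 Å long (0.02).

Which of the two bonds to C9 moves ahead of the other? As for the sequence, the blind forecast that C9-C5 would change before C9-O7 along the path holds: along the path C9-C5 changes before C9-O7.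

That leaves the profile as a whole, and here the forecast that the path would run in two stages does not hold: the path runs in one stage.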